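This step comes with two barrier values for one saddle point: how far apart do they lie, which way, and what margin do I keep on a further step of its kind?

Read the groups off the drawing, `N=[C:6]=[CH2:2].C/C=[CH:8]/[NH2:1]>>[H]/N=[CH:6]\[CH3:2].CC=[C:8]=[NH:1]`: C2 is a methylene end, C6 carries a nitrogen with one hydrogen, C8 carries H8 and the amino nitrogen N1, and the neighbour of C8 carries a methyl group. Two carbon-hydrogen bonds form, a carbon-hydrogen bond breaks, a hydrogen-nitrogen bond breaks, a carbon-nitrogen single bond becomes a double bond and a carbon-carbon double bond becomes a single bond: this pattern the step shares with the other members of its class, steps that start from two molecules, all from a public data set, all recomputed at one level. In the steps of one class the same bonds change and the same ones share an atom; the members have at most 10 non-hydrogen atoms.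

One molecule, `[CH2:2]=[C:6]=N`, is a chain of three heavy atoms with two adjacent double bonds, one between C2 and C6 and one between C6 and its nitrogen. The other, `C/C=[CH:8]/[NH2:1]`, is an amine on a three-carbon chain: C8 has a double bond to the methyl-bearing carbon, and N1 bears H1 and one other hydrogen. Each of the hydrogens H8 and H1 changes its partner. H8-C8 breaks and C6-H8 forms. H1-N1 breaks and C2-H1 forms. C2-C6 drops to a single bond, and N1-C8 rises to a double bond. At the saddle point the reacting atoms form a ring of six atoms, running C2, C6, H8, C8, N1, H1. In `[H]/N=[CH:6]\[CH3:2]`, C2 is a methyl carbon with the former H1 and C6 bears the former H8; in `CC=[C:8]=[NH:1]`, C8 bears two double bonds and no hydrogen, and N1 bears one hydrogen.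

Both barriers count from the separated molecules, at B3LYP-D3(BJ)/def2-SVP, with geometries and harmonic frequencies of that level, as ideal gases at 298.15 K and 1 atm each; in this class two molecules meet at the saddle point. From electronic to Gibbs free energy a barrier adds three changes: zero-point energy, thermal enthalpy, and entropy times minus the temperature. A correction of +8.4 kcal/mol leads from this step's barrier of 48.2 kcal/mol in electronic energy to 56.6 kcal/mol in free energy. The entropy term alone comes to +12.4 kcal/mol: at the saddle point two molecules move as one unit, and free motion has turned into vibration. 51 steps of the class are counted: their median correction is +8.4 kcal/mol, and four of five run from +7.5 kcal/mol to +9.2 kcal/mol; this step's correction lies inside that range. With only the electronic barrier of a further step in hand: add 8.4 kcal/mol, keep 0.9 kcal/mol as margin; at least four of five counted steps lay inside. On this step the rule predicts 56.6 kcal/mol, the calculation finds 56.6 kcal/mol, 0.0 kcal/mol away, inside the margin. With the geometries unchanged, a better level, ωB97M-V/def2-TZVP, gives this step an electronic barrier of 58.7 kcal/mol.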